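`Clc1cccc([C:8]#[N+:4][O-:2])c1.CC/[CH:3]=[CH:5]/C=O`

Look at the ring of five reacting atoms: O2, N4 and C8 come from `Clc1cccc([C:8]#[N+:4][O-:2])c1`, while C3 and C5 come from `CC/[CH:3]=[CH:5]/C=O`. Trace it with your finger. C8 carries the chlorophenyl group and is drawn with a triple bond to N4, and N4 holds the oxide oxygen O2. In the other molecule C3 bears the ethyl group and C5 bears the aldehyde group. What has to happen to reach `CC[C@H:3]1[C:8](c2cccc(Cl)c2)=[N:4][O:2][C@@H:5]1C=O`? C8-C3 forms and O2-C5 forms, so a ring closes. C8-N4 drops to a double bond, and C3-C5 drops to a single bond. The calculation labels the aldehyde's carbonyl group s-cis to the reacting C3-C5 double bond in the transition state.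

Now you ask how high the saddle point lies. That question hides two others. From which starting point do you count? And which level of theory supplies the energy on these geometries? You need a convention before any value is quoted: barriers are counted from the separated molecules; unless something else is named they are given in electronic energy, in the gas phase, at ωB97M-V/def2-TZVP//B3LYP-D3(BJ)/def2-SVP.

With that fixed, the calculation finds a 13.1 kcal/mol barrier in electronic energy above the separated molecules at ωB97M-V/def2-TZVP//B3LYP-D3(BJ)/def2-SVP in the gas phase.

Take the starting point next. Two reacting molecules offer you a second place to begin the count. What do you get from there? For the same saddle point the computed result is an 18.3 kcal/mol barrier in electronic energy above the complex of the two partners at ωB97M-V/def2-TZVP//B3LYP-D3(BJ)/def2-SVP in the gas phase. How far apart do the two zeros lie at the level of the geometry itself? There, counted from the complex of the two partners the barrier in electronic energy at B3LYP-D3(BJ)/def2-SVP in the gas phase is 8.0 kcal/mol higher than counted from the separated molecules. Keep basis-set superposition in mind: with a double-zeta basis, partners that sit close use each other's basis functions, so the complex and the saddle point both come out a few kcal/mol too low relative to the separated molecules.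

Now hold the geometries still and change only the level. Side by side, the barrier in electronic energy above the separated molecules in the gas phase, always with the saddle point and the minima on both sides as optimised at B3LYP-D3(BJ)/def2-SVP, comes to 7.7 kcal/mol at B3LYP-D3(BJ)/def2-SVP, 11.3 kcal/mol at B3LYP-D3(BJ)/def2-TZVP, 13.5 kcal/mol at ωB97X-D/6-311+G(d,p), 15.3 kcal/mol at ωB97X-D/def2-TZVP and 13.1 kcal/mol at ωB97M-V/def2-TZVP. You can also read each one as a shift against the geometry's own level. For the change of basis alone, set against B3LYP-D3(BJ)/def2-SVP, B3LYP-D3(BJ)/def2-TZVP//B3LYP-D3(BJ)/def2-SVP raises the barrier, counted from the separated molecules, by 3.6 kcal/mol, both in electronic energy in the gas phase. What about the other functional? In one basis, set against B3LYP-D3(BJ)/def2-SVP, ωB97X-D/6-311+G(d,p)//B3LYP-D3(BJ)/def2-SVP raises the barrier, counted from the separated molecules, by 5.8 kcal/mol, both in electronic energy in the gas phase. In the second basis, set against B3LYP-D3(BJ)/def2-SVP, ωB97X-D/def2-TZVP//B3LYP-D3(BJ)/def2-SVP raises the barrier, counted from the separated molecules, by 7.6 kcal/mol, both in electronic energy in the gas phase.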